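`C/[CH:5]=[CH:8]\O.N[CH:6]=O>>C[CH2:5][CH:8](O)[C:6](N)=O` is the first reaction and `[C-:1]#[O+:2].[H]/N=[CH:4]\[O:12]C>>[H]/N=[CH:4]\[C:1](=[O:2])[O:12]C` is the second reaction.

In the first reaction three atoms carry labels. C5 and C8 are the two alkene carbons of an enol: C5 bears a methyl group and a hydrogen, while C8 bears a hydroxyl group and a hydrogen. C6 is the carbonyl carbon of formamide, joined to the carbonyl oxygen and to an amino group. H6 is the hydrogen on C6, the formyl hydrogen of that molecule.

The second reaction labels four atoms. C1 and O2 are the carbon and the oxygen of carbon monoxide, drawn with a triple bond between them, a formal negative charge on C1 and a formal positive charge on O2. C4 is the carbon of an imidate: it has a double bond to a nitrogen that bears a hydrogen, a hydrogen of its own, and a single bond to O12. O12 is the oxygen of the methoxy group, with the methyl group on its other side.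

Reading the enol and formamide across the arrow, two bonds form and one breaks. C5-H6 forms, C8-C6 forms and C6-H6 breaks. C8-C5, a double bond in the enol, drops to a single bond. H6 has moved from C6 to C5, and the place that H6 held on C6 now goes to C8. C6 keeps its oxygen and its amino group. C5 ends as a methylene carbon between the methyl group and C8. C8 ends with four different substituents: the hydroxyl group, its hydrogen, C5 and C6. What stands on the right of the arrow is a saturated chain of four carbons that ends in a primary amide, with a secondary alcohol next to the amide carbon. The alkene and the formyl hydrogen are gone. At the transition state the reacting atoms form a ring of four atoms, and C5, C8, C6 and H6 are its members.

Across the arrow of the second reaction two bonds form and one breaks as well. C1-C4 forms, C1-O12 forms and C4-O12 breaks. C1-O2, a triple bond on the left of the arrow, is a double bond on the right. C1 has come to stand between C4 and O12: the carbon of carbon monoxide is inserted where those two atoms were joined. O12 keeps its methyl group, and C4 keeps its hydrogen and its double bond to nitrogen. What stands on the right of the arrow is a methyl ester group, with C1 as its carbonyl carbon, attached directly to the imine carbon C4. The formal charges of the left side are absent on the right. At the transition state three of the four named atoms form a ring: C1, C4 and O12 are its members, and C1-O2 lies outside it.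

Set beside each other, the two drawings share a shape of change. Each has a new carbon-carbon bond, and each has a multiple bond that loses one bond order. In each, a carbon gives up one substituent and takes on a new carbon neighbour, and the substituent stays in the product on another carbon: a hydrogen in the first drawing, a methoxy group in the second. The drawings part in where the new bonds end. In the first reaction they go to the two different carbons of an alkene, while in the second reaction both go to the carbon of carbon monoxide. Formal charges appear in the second drawing alone, and no molecule in either drawing contains a ring. Turning to where the bonds to hydrogen sit in the two drawings, in the first reaction a hydrogen is among the atoms whose bonds form or break, in the second reaction none is; both start from two molecules and end as one; the two are paired because their electronic barriers lie within 5.0 kcal/mol, their heavy atoms within three, they share no molecule and are not of one class.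

Each barrier is counted from the separated molecules; all stand at ωB97M-V/def2-TZVP on geometries from B3LYP-D3(BJ)/def2-SVP in the gas phase. A frequency calculation at B3LYP-D3(BJ)/def2-SVP gives the zero-point and thermal terms; the temperature is 298.15 K.

From electronic energy to free energy, the first reaction's barrier in kcal/mol reads 66.3 (electronic energy), 66.2 (zero-point energy added), 64.9 (enthalpy), 79.1 (free energy, harmonic, 1 atm), 77.1 (free energy, low modes after Grimme, 1 M). The second reaction's barrier in kcal/mol: electronic energy 67.4; with zero-point energy 67.1; enthalpy 66.4; free energy (harmonic, 1 atm) 76.8; free energy (low modes after Grimme, 1 M) 74.9.

Moving the standard state from 1 atm to 1 M lowers both free-energy barriers by 1.9 kcal/mol at 298.15 K (RT ln 24.46): in each reaction two molecules become one saddle point. What is left of the last step once the standard state is set aside, -0.1 in the first reaction and 0.0 kcal/mol in the second, is the low modes' treatment after Grimme.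

The second reaction's barrier is the higher by 1.1 kcal/mol in electronic energy and the lower by 2.2 kcal/mol in free energy (low modes after Grimme, 1 M): the two have changed places. Step by step, the first reaction's barrier less the second's changes by +0.2 with zero-point energy, by -0.6 on the way to enthalpy, by +3.8 on the way to free energy and by -0.1 kcal/mol in the last step; a plus raises the first reaction's barrier against the second's. Of the four steps the step to free energy moves the gap most; in 42 of every 100 pairs of this kind (a hydrogen at the changing bonds in one reaction alone; both from two molecules to one) chosen as this one is, computed alike, in which one step leads at all, the same step leads; the parts of the step to free energy and of the step to enthalpy have opposite signs. Going from enthalpy to free energy (harmonic, 1 atm) moves the first reaction's barrier by +14.2 and the second reaction's by +10.4 kcal/mol: the first reaction's step is the higher by 3.8 kcal/mol. Of the first reaction's step of +14.2 kcal/mol from enthalpy to free energy (harmonic, 1 atm), translation gives +10.6, rotation +5.4, the vibrations -1.8 kcal/mol. Of the second reaction's step of +10.4 kcal/mol from enthalpy to free energy (harmonic, 1 atm), translation gives +10.4, rotation +2.5, the vibrations -2.5 kcal/mol. The gap between the two steps comes from the motion of whole molecules (translation and rotation), 3.1 kcal/mol, and, the same way, from the vibrations, 0.7 kcal/mol; in 82 of 100 pairs of this kind in which this step leads the larger of the two differences comes from the motion of whole molecules. In 67 of 100 pairs of this kind the zero-point step is the lower where a hydrogen is among the atoms whose bonds form or break; in this pair the two zero-point steps are about the same; here every pair of the kind is counted, whichever step leads, and only the two zero-point steps are compared.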